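In `Fc1c(F)c(F)c([C:4]#[N+:3][CH2-:1])c(F)c1F.CN(C)C(=O)[C:5]#[N:7]>>CN(C)C(=O)[C:5]1=[N:7][CH2:1][N:3]=[C:4]1c1c(F)c(F)c(F)c(F)c1F`, a pentafluorophenyl ring sits on C4 and the carbonyl of a dimethylamide group sits on C5, while C1 carries two hydrogens and N7 carries nothing beyond C5. The step drawn here, read from left to right, is a 1,3-dipolar cycloaddition of a nitrile ylide to a cyano group.

On the left stand two separate molecules. The first has a line of three atoms, C4, N3 and C1, with the aryl ring at the C4 end and a methylene end at C1; as drawn, N3 holds a formal positive charge, C1 a formal negative charge, and C4 and N3 share a triple bond. The second is a cyano group, C5 and N7, joined through C5 to a carbonyl carbon whose nitrogen bears two methyl groups.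

On the right stands one neutral molecule. Two new bonds are in it: C4-C5, between the carbon that bears the aryl ring and the carbon that bears the amide, and C1-N7, between the methylene carbon and the cyano nitrogen. None is gone outright. C5-N7 is drawn triple on the left and double on the right, and the triple bond of the ylide is likewise a carbon-nitrogen double bond on the right. The atoms make a ring of five, in the order C4, C5, N7, C1, N3, with a nitrogen on each side of the methylene carbon.

Both levels are run on one set of geometries, from B3LYP-D3(BJ)/def2-SVP; electronic energies in the gas phase are used throughout; by reaction energy is meant the difference between the separate, relaxed molecules of the two sides. The reaction energy of this step is -63.7 kcal/mol at M06-2X/def2-TZVP, -68.4 kcal/mol at ωB97M-V/def2-TZVP: a shift of -4.7 kcal/mol. Over 54 counted steps of this class, the median shift is -4.0 kcal/mol, with eight of ten between -4.6 kcal/mol and -3.4 kcal/mol; this step, one of those counted, lies under that span. For a further step in this class, the estimate of the reaction energy at ωB97M-V/def2-TZVP is the value at M06-2X/def2-TZVP less 4.0 kcal/mol; 0.6 kcal/mol is the margin, that span's farthest reach from its median; that margin is on the change of level alone. Applied to this step, the rule turns -63.7 kcal/mol into -67.7 kcal/mol (less 4.0 kcal/mol); the value computed at ωB97M-V/def2-TZVP is -68.4 kcal/mol, 0.7 kcal/mol away, outside the margin; without the median shift the two values lie 4.7 kcal/mol apart.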